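Two bonds have to be made in `Br[c:5]1[cH:3][cH:7]o[cH:1]1.CO/[CH:6]=[CH:4]/C=O>>CO[C@@H:6]1[C@H:1]2O[C@H:7]([CH:3]=[C:5]2Br)[C@H:4]1C=O`: C7-C4 and C1-C6. Nothing has to be broken outright, yet the double bonds must shift: C4-C6 drops to a single bond, C7-C3 drops to a single bond, C5-C1 drops to a single bond, and C3-C5 rises to a double bond. As drawn, from left to right, this step is a Diels-Alder reaction.

In `Br[c:5]1[cH:3][cH:7]o[cH:1]1` the ring oxygen is bonded to C1 and C7, the two ring carbons that take up the new bonds, and bromine stands on C5. In `CO/[CH:6]=[CH:4]/C=O` the methoxy group stands on C6 and the formyl group on C4. In `CO[C@H:6]1[C@H:4](C=O)[C@H:7]2[CH:3]=[C:5](Br)[C@@H:1]1O2` the atoms C1, C5, C3, C7, C4 and C6 make a six-membered carbon ring, the oxygen bridges C1 and C7, and bromine remains on C5.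

The saddle point was located at B3LYP-D3(BJ)/def2-SVP, and the minima on both sides were optimised at that same level. At the saddle point the reacting atoms form a ring of six atoms, the arrangement is exo with the formyl group as reference, and the carbonyl group on C4 is s-cis. Every other level here is a single point on those structures. How high does the saddle point lie above the two separated molecules? How far does that number differ when the same structures are taken to another level? And what becomes of the reaction energy? The level is B3LYP-D3(BJ)/def2-SVP in the gas phase, the energies are given in electronic energy and a barrier is counted from the separated molecules, unless something else is named.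

The shifts come next, beginning with the level that keeps the basis set of the geometry. With that basis set kept, in electronic energy in the gas phase, the change from B3LYP-D3(BJ)/def2-SVP to PBE0-D3(BJ)/def2-SVP//B3LYP-D3(BJ)/def2-SVP lowers the barrier, counted from the separated molecules, by 3.5 kcal/mol. Three further levels share a second basis set. Opening that group, in electronic energy in the gas phase, the change from B3LYP-D3(BJ)/def2-SVP to M06-2X/def2-TZVP//B3LYP-D3(BJ)/def2-SVP raises the barrier, counted from the separated molecules, by 4.1 kcal/mol. Next in that group, in electronic energy in the gas phase, the change from B3LYP-D3(BJ)/def2-SVP to ωB97M-V/def2-TZVP//B3LYP-D3(BJ)/def2-SVP raises the barrier, counted from the separated molecules, by 3.5 kcal/mol. Closing that group, in electronic energy in the gas phase, the change from B3LYP-D3(BJ)/def2-SVP to ωB97X-D/def2-TZVP//B3LYP-D3(BJ)/def2-SVP raises the barrier, counted from the separated molecules, by 6.5 kcal/mol.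

Now the barriers themselves, in the same order. At the head stands the geometry's own level, with a 21.7 kcal/mol barrier above the separated molecules, in electronic energy at B3LYP-D3(BJ)/def2-SVP in the gas phase. The single point on the same basis set gives an 18.2 kcal/mol barrier above the separated molecules, in electronic energy at PBE0-D3(BJ)/def2-SVP//B3LYP-D3(BJ)/def2-SVP in the gas phase. The second basis set opens with a 25.8 kcal/mol barrier above the separated molecules, in electronic energy at M06-2X/def2-TZVP//B3LYP-D3(BJ)/def2-SVP in the gas phase. Beside it stands a 25.2 kcal/mol barrier above the separated molecules, in electronic energy at ωB97M-V/def2-TZVP//B3LYP-D3(BJ)/def2-SVP in the gas phase. The series closes with a 28.2 kcal/mol barrier above the separated molecules, in electronic energy at ωB97X-D/def2-TZVP//B3LYP-D3(BJ)/def2-SVP in the gas phase.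

What of the two ends of the path, with the saddle point left aside? The geometry's own level assigns the step a reaction energy of -1.7 kcal/mol between the separate, relaxed molecules of the two sides, in electronic energy at B3LYP-D3(BJ)/def2-SVP in the gas phase. The single point on the same basis set assigns it a reaction energy of -10.1 kcal/mol between the separate, relaxed molecules of the two sides, in electronic energy at PBE0-D3(BJ)/def2-SVP//B3LYP-D3(BJ)/def2-SVP in the gas phase. On the second basis set the step carries a reaction energy of -2.6 kcal/mol between the separate, relaxed molecules of the two sides, in electronic energy at M06-2X/def2-TZVP//B3LYP-D3(BJ)/def2-SVP in the gas phase. Beside it stands a reaction energy of -6.8 kcal/mol between the separate, relaxed molecules of the two sides, in electronic energy at ωB97M-V/def2-TZVP//B3LYP-D3(BJ)/def2-SVP in the gas phase. The series closes with a reaction energy of -2.6 kcal/mol between the separate, relaxed molecules of the two sides, in electronic energy at ωB97X-D/def2-TZVP//B3LYP-D3(BJ)/def2-SVP in the gas phase.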